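In `C=C/[C:3](O)=[CH:5]/[NH2:4]` the two reacting carbons are joined by a double bond as drawn. C3 carries a hydroxyl group and a vinyl group. C5 carries the amino nitrogen N4 and the hydrogen H5. In the product `C=C[CH:3](O)[C-:5]=[NH2+:4]` the former H5 sits on C3, C5 is drawn with a negative charge, and N4 is drawn with a positive charge.

Which bonds must change? C5-H5 breaks and C3-H5 forms. The bond C3-C5 drops to a single bond, and N4-C5 rises to a double bond. The hydrogen moves between neighbouring carbons, so the reacting atoms C3, C5 and H5 make up a ring of three atoms at the transition state.

What would one expect from the structures alone? The forecaster reasoned that the product gives up the conjugation of the reactant and carries separated charge. It reasoned that the product should therefore stand high in energy, and that this should push the transition state late. The forecaster thought that a hydrogen bridging two adjacent carbons should have poor overlap, so that the shift should be costly in itself. The forecaster expected the bond from H5 to C5 to stretch before the bond to C3 took shape. The migration was expected to run as one continuous motion over a single saddle.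

Two conventions are needed on the way. On the energies, what follows is electronic energy at B3LYP-D3(BJ)/def2-SVP in the gas phase wherever nothing else is named, with each barrier counted from the minimum at the reactant end of the path. On the bonds, by bond order is meant the Wiberg bond order in the IAO basis, by charge the IAO charge.

Where does H5 stand at the top of the path? The calculation finds that at 47% of the stretch of the path in which the bonds change the electronic energy at B3LYP-D3(BJ)/def2-SVP in the gas phase is 59.9 kcal/mol above the minimum at the reactant end of the path, with C3-H5 at 1.34 Å (bond order 0.44), C5-H5 at 1.35 Å (0.42). This is the place to look at both distances of H5 side by side.

How high is the top? The calculation gives a barrier of 59.9 kcal/mol in electronic energy above the minimum at the reactant end of the path at B3LYP-D3(BJ)/def2-SVP in the gas phase. A second treatment on the same geometries gives a barrier of 56.9 kcal/mol in electronic energy above the minimum at the reactant end of the path at ωB97M-V/def2-TZVP//B3LYP-D3(BJ)/def2-SVP in the gas phase. On the height, the blind forecast of 70.0 kcal/mol for the barrier in electronic energy above the minimum at the reactant end of the path at B3LYP-D3(BJ)/def2-SVP in the gas phase came out 10.1 kcal/mol too high.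

Where on the path does the saddle lie? On that question, the blind forecast that the transition state would be late does not hold: judged by how far the bond changes have come, the transition state is central.

What does the molecule look like beyond the saddle? The thing to watch next is the contact that H5 still keeps with C5, and its distance to C3. The calculation finds that at 75% of the stretch of the path in which the bonds change the electronic energy at B3LYP-D3(BJ)/def2-SVP in the gas phase is 51.7 kcal/mol above the minimum at the reactant end of the path, with C3-H5 at 1.17 Å (bond order 0.74), C5-H5 at 1.65 Å (0.12).

Is there any halt on the way from one carbon to the other? On the shape of the path, the blind forecast that the path would run in one stage holds: the path runs in one stage.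

Which of the two bonds to H5 moves ahead of the other? On the sequence, the forecast that C5-H5 would change before C3-H5 along the path stays open: the calculation does not settle it.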